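The bonds to be made in `[CH:3]#[N+:1][CH2-:7].CS/[CH:6]=[CH:4]/C>>CS[C@H:6]1[CH:3]=[N:1][CH2:7][C@@H:4]1C` are C3-C6 and C7-C4. As drawn, from left to right, this step is a 1,3-dipolar cycloaddition of a nitrile ylide to an alkene. The nitrile ylide `[CH:3]#[N+:1][CH2-:7]` is a chain of three heavy atoms, C3, N1 and C7. C3 is a terminal carbon with one hydrogen, joined to N1 by a triple bond as drawn. N1 has two neighbours, C3 and C7, bears no hydrogen and carries the formal positive charge. C7 is a methylene end with two hydrogens and the formal negative charge, held to N1 by a single bond. The molecule is neutral overall, and these three hydrogens are its only substituents. The alkene `CS/[CH:6]=[CH:4]/C` has its double bond between C6 and C4. C6 bears one hydrogen and a methylthio group, attached through sulfur. C4 bears one hydrogen and a methyl group. The methylthio and methyl groups are drawn trans across the double bond.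

The two ends of the ylide, C3 and C7, pair with the two carbons of the alkene. The new bond C3-C6 joins the terminal carbon of the ylide to the carbon that bears sulfur. The new bond C7-C4 joins the methylene end to the carbon that bears the methyl group. C6-C4 drops to a single bond. The product `CS[C@H:6]1[CH:3]=[N:1][CH2:7][C@@H:4]1C` is a neutral five-membered ring with one nitrogen in it. The ylide brings three ring atoms and the alkene brings two, while the sulfur and the methyl carbon stay outside the ring. In this ring C3 keeps its hydrogen and has a double bond to N1, and C7 is a ring methylene. C6 and C4 each hold one hydrogen and their original group, and both are drawn as stereocentres.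

Both barriers count from the separated molecules, at B3LYP-D3(BJ)/def2-SVP, with geometries and harmonic frequencies of that level, as ideal gases at 298.15 K and 1 atm each; in this class two molecules meet at the saddle point. From electronic to Gibbs free energy a barrier adds three changes: zero-point energy, thermal enthalpy, and entropy times minus the temperature. The barrier goes from 8.7 kcal/mol in electronic energy to 21.3 kcal/mol in free energy: by +12.6 kcal/mol. The entropy term alone comes to +11.9 kcal/mol: at the saddle point two molecules move as one unit, and free motion has turned into vibration. Four in five of 104 counted reactions of the class show a correction from +12.6 kcal/mol to +13.8 kcal/mol, median +13.2 kcal/mol; here it lies at the lower end of that range. Adding 13.2 kcal/mol to the electronic barrier of each of these reactions gave the one in free energy to within 0.6 kcal/mol in at least four cases in five: the margin to keep. Here: 8.7 kcal/mol plus 13.2 kcal/mol makes 21.9 kcal/mol, against 21.3 kcal/mol computed: 0.6 kcal/mol apart, inside the margin.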